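`COC(=O)[N:6]=[N+:7]=[N-:8].O=C(C(F)(F)F)[CH:9]=[CH2:3]`

The ring of atoms in which the bonds change holds five atoms, N6, N7, N8, C3 and C9, and the reaction as drawn shows where each of them comes from: `COC(=O)[N:6]=[N+:7]=[N-:8].O=C(C(F)(F)F)[CH:9]=[CH2:3]>>COC(=O)[N:6]1[N:7]=[N:8][CH2:3][C@H:9]1C(=O)C(F)(F)F`.

As drawn, from left to right, this step is a 1,3-dipolar cycloaddition of an azide to an alkene.

N6, N7 and N8 make up the azide chain, and N6 also carries the ester group. C9 and C3 are the two carbons of the alkene: C9 carries the ketone group with its trifluoromethyl group, and C3 is the methylene end. Two bonds form, N6-C9 and N8-C3, and each joins an end of the azide chain to a carbon of the alkene. C9-C3 drops to a single bond, and N6-N7 drops to a single bond. N7-N8 is drawn double on both sides of the reaction. In the drawn product, N6 is bonded to N7 and C9, N8 is bonded to N7 and C3, and C3 is bonded to C9. The ester group stays on N6 and the ketone group stays on C9. The methoxy group and the trifluoromethyl group keep all their bonds as drawn.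

Unless something else is named, an energy here is an electronic energy at B3LYP-D3(BJ)/def2-SVP in the gas phase, and a barrier is counted from the complex of the two partners. Bond orders are Wiberg bond orders in the IAO basis. What lengths do the pairs N6 with C9 and N8 with C3 have partway up the path? In the calculation, the point at 25% of the stretch of the path in which the bonds change has an electronic energy at B3LYP-D3(BJ)/def2-SVP in the gas phase of 15.5 kcal/mol above the complex of the two partners, with 2.37 Å for N6-C9 (bond order 0.12), 2.30 Å for N8-C3 (0.17).

Where does the transition state lie? The transition state lies at 48% of the stretch of the path in which the bonds change.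

What lengths and bond orders do N6-C9 and N8-C3 have there? In the optimised path, the point at 48% of the stretch of the path in which the bonds change has an electronic energy at B3LYP-D3(BJ)/def2-SVP in the gas phase of 19.8 kcal/mol above the complex of the two partners, with 2.16 Å for N6-C9 (bond order 0.31), 2.00 Å for N8-C3 (0.44).

How far have the two forming bonds come by the transition state? The two forming bonds have made 38% of their change in bond order at the transition state, on average: by that measure (under 40% early, over 60% late) it is early; where it lies on the way, in per cent of the stretch, is another measure. The transition state is s-cis: the non-reacting carbonyl group on C9 has its oxygen on the same side of its bond to C9 as the double bond C9-C3.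

How high is the transition state? The calculation finds a barrier of 19.8 kcal/mol above the complex of the two partners, in electronic energy at B3LYP-D3(BJ)/def2-SVP in the gas phase. Beside it stands a barrier of 25.1 kcal/mol above the complex of the two partners, in electronic energy at ωB97M-V/def2-TZVP//B3LYP-D3(BJ)/def2-SVP in the gas phase. Along the path the bonds change in one stage.

What lengths do N6-C9 and N8-C3 then reach? On the computed path, the point at 97% of the stretch of the path in which the bonds change has an electronic energy at B3LYP-D3(BJ)/def2-SVP in the gas phase of 6.4 kcal/mol below the complex of the two partners, with 1.63 Å for N6-C9 (bond order 0.85), 1.50 Å for N8-C3 (0.97). The point at 97% of that stretch is not the path's end: its energy stands 9.5 kcal/mol above the minimum at the product end of the path. In the calculation the step has a reaction energy between the minima at the two ends of the path, in electronic energy at B3LYP-D3(BJ)/def2-SVP in the gas phase that comes to -15.9 kcal/mol.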